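What happens when carbon monoxide meets dimethylcyanamide, and how high is the barrier of that step?

Take the drawing first, `[C-:9]#[O+:6].C[N:5](C)[C:1]#N>>C[N:5](C)[C:9](=[O:6])[C:1]#N`: two methyl groups sit on N5, the cyano nitrogen sits on C1 through a triple bond, and O6 sits on C9, also through a triple bond. Sorted by what happens to the bonds, this step stands with steps that start from two molecules, from a public data set, recomputed alike, in which likewise a carbon-carbon bond forms, a carbon-nitrogen bond forms, a carbon-nitrogen bond breaks and a carbon-oxygen triple bond becomes a double bond. Of a structure only the changing bonds, and which of them have an atom in common, decide on membership; 10 non-hydrogen atoms is the largest member's size.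

Now the two molecules, one at a time. Carbon monoxide is a two-atom molecule, drawn with a formal negative charge on C9 and a formal positive charge on O6. Dimethylcyanamide has its amine nitrogen N5 bonded directly to the cyano carbon C1, and N5-C1 is the bond that breaks. C9 forms two new bonds in the same step, C9-C1 and N5-C9. The C9-O6 triple bond becomes a double bond. At the saddle point, three of the four labelled atoms form a ring, and the other labelled atom lies outside it. The product is dimethylcarbamoyl cyanide: C9 is now a carbonyl carbon bearing N5, C1 and O6, N5 is an amide nitrogen, and the two formal charges are gone.

Both barriers are electronic energies in the gas phase, counted from the separated molecules, on geometries from B3LYP-D3(BJ)/def2-SVP. Between B3LYP/def2-SVP and B3LYP-D3(BJ)/def2-SVP this step's barrier moves by -3.2 kcal/mol: from 59.4 kcal/mol to 56.2 kcal/mol. Its class, 68 steps computed alike, has a median of -3.4 kcal/mol for that change, with eight of ten from -4.0 kcal/mol to -2.9 kcal/mol: this step lies inside that span. Take the barrier at B3LYP/def2-SVP of a next step computed alike and add the median of its class; the barrier at B3LYP-D3(BJ)/def2-SVP should lie within 0.6 kcal/mol of that: of the steps counted, eight of ten or more bear that out. Two distances for this step: 3.2 kcal/mol between its barriers at B3LYP/def2-SVP and at B3LYP-D3(BJ)/def2-SVP as they stand, 0.2 kcal/mol once the median is added (56.0 kcal/mol): the latter is within the allowance. The 68 steps counted include this step.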